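On seeing `O=C(c1ccccc1)c1sc(-n2cnnn2)c([C@@]([O-:10])(OC)[NH+:2]2CCCC2)c1C.[c:7]1(=[O:3])[nH:6]cccc1>>c1nnnn1-c1c(c(c(C(c2ccccc2)=O)s1)C)[C@@](OC)([N:2]1CCCC1)[OH:10].c1c[c:7]([OH:3])[n:6]cc1`, the forecaster thought first of the two opposite charges on O10 and N2, which it judged very unfavourable on atoms bonded to the same carbon in the gas phase. The drawing shows a proton relay via 2-pyridone which converts a zwitterionic tetrahedral adduct into the neutral one. As drawn, the substrate carries O10 with a formal negative charge and N2 with a formal positive charge on one carbon, which also bears a methoxy group and the substituted thiophene ring. In the pyridone, H6 sits on the ring nitrogen N6 and O3 sits on C7. The bonds O10-H6 and H2-O3 form, while N2-H2 and N6-H6 break.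

The forecaster concluded that the reactants should lie high and that the step should be strongly downhill. It expected the pyridone bridge to be roomy enough to keep both proton transfers close to linear, so little should be paid in distortion. It reasoned that only limited movement of the heavy atoms would be needed. It also argued that the loss of zero-point energy in the two stretching modes should reduce the free-energy barrier. The forecaster reasoned that these points should keep the barrier down.

For the bonds, O10 was expected to be the strongest base present, so it should take H6 ahead of the other transfer. The forecaster pictured H6 in the transition state as nearly bonded to O10, at a length only a little above a normal hydroxyl bond. The move of H2 toward the developing pyridonate oxygen should be a downhill collapse of an ion pair. The forecaster inferred that N2-H2 should be only moderately stretched beyond its usual length at the transition state.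

Behind both geometries and energies stands OrbMol v2, which is a neural network potential. The scale is gas-phase free energy (298 K, 1 atm, low modes treated after Grimme), from the minimum on the reactant side; in that minimum the molecules form one complex. The calculation finds a reaction energy of -2.2 kcal/mol, between the two end minima, the products staying together as one complex. This step has a 1.5 kcal/mol barrier. The blind guess of 2.5 kcal/mol for the barrier lay 1.0 kcal/mol too high. Only one starting conformer and arrangement of the partners was followed.

Turning to the bonds, the reactants have N2-H2 measuring 1.04 Å in the path's first minimum and an N6-H6 distance of 1.05 Å in the path's first minimum. GFN2-xTB provided the Wiberg bond orders. The saddle point carries a bond order of 0.50 for O10-H6 in the transition state and a bond order of 0.36 for N6-H6. On the side of H2 it carries a bond order of 0.20 for H2-O3 and a bond order of 0.68 for N2-H2. The carbon-oxygen bond of the pyridone carries a bond order of 1.37 for O3-C7.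

For H2, the optimised saddle point shows H2-O3 of length 1.47 Å at the saddle point, and the product has an H2-O3 length of 1.00 Å at the product end of the path. For H6, the saddle point has N6-H6 measuring 1.35 Å at the saddle and an O10-H6 distance of 1.15 Å at the saddle point. The guess of 1.06 Å for O10-H6 ended up 0.09 Å too short. The product has O10-H6 of length 0.99 Å at the end of the path. The remaining bond at the saddle point shows N2-H2 at 1.11 Å in the transition structure. The forecast of 1.17 Å for N2-H2 lay 0.06 Å too long. The potential imitates ωB97M-V with def2-TZVPD. The energy of the saddle point was lowered by three tenths of a kcal/mol, a correction fitted to DFT on like steps.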